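Let us start with what is drawn on the board. The diene `[CH2:6]=[CH:5]/[CH:8]=[CH:1]/OC` carries a methoxy group on C1, and its other end, C6, is a plain methylene. In `[CH2:2]=[CH:7]C#N` the cyano group sits on C7, while C2 is again an unsubstituted methylene. In the product `CO[C@H]1C=CCC[C@H]1C#N` the methoxy-bearing carbon and the cyano-bearing carbon are neighbours in a ring of six atoms.

Two bonds have to be made. C6-C2 forms and C1-C7 forms. Inside the diene, C6-C5 drops to a single bond, C8-C1 drops to a single bond, and C5-C8 rises to a double bond. In the other partner, C2-C7 drops to a single bond. The reacting atoms close a ring of six at the transition state, and the path we look at is the endo one.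

What would one guess from this alone? The forecaster reasoned that the methoxy group pushes electron density into the diene and that the cyano group pulls it out of the alkene. It expected this pairing to bring the barrier below that of an unsubstituted diene and alkene. The forecaster judged both groups to be moderate in their effect, so it expected the barrier to stay clear of very small values. For the reaction energy, the forecaster reasoned that two pi bonds would be traded for two sigma bonds, which should release a lot of energy. It thought that lost conjugation on both partners would take a bit of that back.

Before any energy goes on the board we fix our convention: what follows is electronic energy at ωB97M-V/def2-TZVP on geometries from B3LYP-D3(BJ)/def2-SVP in the gas phase wherever nothing else is named, with each barrier counted from the separated molecules. For the height of the saddle point, the calculation gives a barrier of 17.1 kcal/mol in electronic energy above the separated molecules at ωB97M-V/def2-TZVP//B3LYP-D3(BJ)/def2-SVP in the gas phase. On the barrier, the blind forecast of 17.0 kcal/mol for the barrier in electronic energy above the separated molecules at ωB97M-V/def2-TZVP//B3LYP-D3(BJ)/def2-SVP in the gas phase came out 0.1 kcal/mol too low, which counts as a hit. On the energy of the ring closure, the blind forecast of -40.0 kcal/mol for the reaction energy in electronic energy between the separate, relaxed molecules of the two sides at ωB97M-V/def2-TZVP//B3LYP-D3(BJ)/def2-SVP in the gas phase came out 2.5 kcal/mol too high.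

Now we keep the geometry and change the level, and on this one geometry the barrier in electronic energy above the separated molecules in the gas phase comes to 9.8 kcal/mol at B3LYP-D3(BJ)/def2-SVP, 13.2 kcal/mol at M06-2X/def2-SVP, 7.7 kcal/mol at PBE0-D3(BJ)/def2-SVP, 13.9 kcal/mol at ωB97M-V/def2-SVP and 17.1 kcal/mol at ωB97M-V/def2-TZVP. Taking each against the geometry's own level, going from B3LYP-D3(BJ)/def2-SVP to M06-2X/def2-SVP//B3LYP-D3(BJ)/def2-SVP, in electronic energy in the gas phase, raises the barrier by 3.4 kcal/mol. Next, going from B3LYP-D3(BJ)/def2-SVP to PBE0-D3(BJ)/def2-SVP//B3LYP-D3(BJ)/def2-SVP, in electronic energy in the gas phase, lowers the barrier by 2.1 kcal/mol. Then, going from B3LYP-D3(BJ)/def2-SVP to ωB97M-V/def2-SVP//B3LYP-D3(BJ)/def2-SVP, in electronic energy in the gas phase, raises the barrier by 4.1 kcal/mol.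

The medium comes at the end. The calculation finds that going from the gas phase to a conductor-like polarizable continuum model of toluene at B3LYP-D3(BJ)/def2-SVP, in electronic energy, moves the barrier by 0.2 kcal/mol, which counts as about the same. For the other continuum, going from the gas phase to a conductor-like polarizable continuum model of acetonitrile at B3LYP-D3(BJ)/def2-SVP, in electronic energy, moves the barrier by 0.3 kcal/mol, which counts as about the same.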